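The step is drawn as `N#CC[N:1]=[N+:5]=[N-:7].CC(=O)N[C:3](C)=[CH2:4]>>CC(=O)N[C@@:3]1(C)[N:7]=[N:5][N:1](CC#N)[CH2:4]1`. In the azide `N#CC[N:1]=[N+:5]=[N-:7]`, a cyanomethyl group sits on N1, and the chain runs from N1 through N5, which has the formal plus charge, to N7, which has the formal minus charge. In the alkene `[CH2:4]=[C:3](C)NC(C)=O`, C3 carries a methyl group and the nitrogen of an acetamide group, and its double bond leads to C4, a methylene end. The step drawn here, read from left to right, is a 1,3-dipolar cycloaddition of an azide to an alkene.

The product `CC(=O)N[C@:3]1(C)[CH2:4][N:1](CC#N)[N:5]=[N:7]1` is one molecule with a five-membered ring of three nitrogens and two carbons. Two bonds are new on this side. N1-C4 forms between the azide nitrogen bearing the cyanomethyl group and the methylene end of the alkene. N7-C3 forms between the terminal azide nitrogen and the alkene carbon bearing the methyl and acetamide groups. C4-C3 drops to a single bond, and N1-N5 drops to a single bond. The one double bond of the ring joins N5 and N7, and the product is drawn with no formal charges. C3 now bears four different groups, and the drawing gives it one configuration.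

The comparison is of electronic energies in the gas phase; by reaction energy is meant the difference between the separate, relaxed molecules of the two sides; both levels are run on one set of geometries, from B3LYP-D3(BJ)/def2-SVP. This step's reaction energy reads -23.8 kcal/mol at B3LYP/def2-SVP and -31.4 kcal/mol at B3LYP-D3(BJ)/def2-SVP: a shift of -7.6 kcal/mol. Within the class, over 636 counted steps, the shift has a median of -7.5 kcal/mol, eight of ten from -9.2 kcal/mol to -6.0 kcal/mol; this step, one of those counted, lies inside that span. On a further step of the class, its reaction energy at B3LYP/def2-SVP less 7.5 kcal/mol stands for the one at B3LYP-D3(BJ)/def2-SVP; 1.7 kcal/mol is the margin (how far that span reaches from its median); that margin is on the change of level alone. Applied to this step, the rule turns -23.8 kcal/mol into -31.3 kcal/mol (less 7.5 kcal/mol), where B3LYP-D3(BJ)/def2-SVP gives -31.4 kcal/mol; the difference, 0.1 kcal/mol, is inside the margin.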